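Nothing here gets taken on trust, so start with the drawing itself: `[CH2:2]=[O+:5][O-:7].CCS[CH:9]=[CH2:3]>>CCS[C@H:9]1[CH2:2][O:5][O:7][CH2:3]1`. Check it atom by atom. C2 is a methylene end with two hydrogens, joined by a double bond to O5. O5 carries the formal positive charge and is bonded to O7, which carries the formal negative charge and bears no other group. On the other molecule, C9 holds one hydrogen and the ethylthio group, attached through sulfur, and a double bond joins C9 to C3. C3 is a methylene end as well. The ethylthio group is the one substituent on a reacting atom, and it stands on C9.

Now the right-hand side. The drawing has C2 bonded to C9 and O7 bonded to C3, with O5 and O7 still joined to each other. The formal charges are gone. The product as drawn is a five-membered ring holding two neighbouring oxygens, with the ethylthio group as its one substituent. C2-C9 forms. O7-C3 forms. C2-O5 drops to a single bond, and C9-C3 drops to a single bond.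

The step drawn here, read from left to right, is a 1,3-dipolar cycloaddition of a carbonyl oxide to an alkene. The transition state in the calculation is endo, taking the ethylthio group as the reference.

Two terms must be pinned down before any number is believed. Barriers are counted from the complex of the two partners; unless something else is named they are given in electronic energy, in the gas phase, at B3LYP-D3(BJ)/def2-SVP. By bond order is meant the Wiberg bond order in the IAO basis.

How far apart do C2 and C9 stand, and O7 and C3, on the way up? 24% into the stretch of the path in which the bonds change, the electronic energy at B3LYP-D3(BJ)/def2-SVP in the gas phase stands at 5.2 kcal/mol above the complex of the two partners; C2-C9 is 2.50 Å long (bond order 0.16), O7-C3 is 2.45 Å long (0.14).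

Where, then, does the transition state lie? The transition state lies at 36% of the stretch of the path in which the bonds change.

How high is it? The climb comes out as a 6.0 kcal/mol barrier in electronic energy above the complex of the two partners at B3LYP-D3(BJ)/def2-SVP in the gas phase. A second calculation on that geometry gives a 6.9 kcal/mol barrier in electronic energy above the complex of the two partners at ωB97M-V/def2-TZVP//B3LYP-D3(BJ)/def2-SVP in the gas phase.

How much of the bond change has happened at the transition state? The two forming bonds have made 24% of their change in bond order at the transition state, on average: by that measure (under 40% early, over 60% late) it is early; where it lies on the way, in per cent of the stretch, is another measure. The path has a single stage.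

What length and bond order do C2-C9 and O7-C3 reach near the close of the stretch? 96% into the stretch of the path in which the bonds change, the electronic energy at B3LYP-D3(BJ)/def2-SVP in the gas phase stands at 41.2 kcal/mol below the complex of the two partners; C2-C9 is 1.59 Å long (bond order 0.95), O7-C3 is 1.63 Å long (0.87).

In the calculation, the point at 96% of that stretch is not the path's end: its energy stands 12.3 kcal/mol above the minimum at the product end of the path. The step as a whole carries a reaction energy of -53.5 kcal/mol in electronic energy between the minima at the two ends of the path at B3LYP-D3(BJ)/def2-SVP in the gas phase.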